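Notes to self on one step. The forecaster saw the drawn structures, the bonds that change, the level, the medium and what was asked. Every number of the calculation stayed hidden from it. Here is the step, left to right: `C1C[N+:6]([O-:9])=[CH:1]C1.C[C:3]#[C:7]C1CCC1>>C[C:3]1=[C:7](C2CCC2)[O:9][N:6]2CCC[C@H:1]21`.

The step drawn here, read from left to right, is a 1,3-dipolar cycloaddition of a nitrone to an alkyne. Partner A is `[O-:9][N+:6]1=[CH:1]CCC1`, which bears C1, N6 and O9, and partner B is `C[C:3]#[C:7]C1CCC1`, which bears C3 and C7.

Reading the drawing atom by atom: partner A is a ring of five atoms that holds N6 and C1. N6 has the positive formal charge and carries O9, which has the negative one. C1 is the ring carbon double-bonded to N6, and it bears one hydrogen. Partner B carries the triple bond C3-C7; C3 bears a methyl group and C7 bears a cyclobutyl ring. Two bonds form, C1-C3 and O9-C7. C1-N6 drops to a single bond. The triple bond C3-C7 is drawn double in the product, where it lies inside a new ring of five atoms: C1, C3, C7, O9 and N6. That ring shares the C1-N6 edge with the old one, and C1 is now a stereocentre.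

From that drawing alone the forecaster judged the alkyne unactivated. It reasoned that a methyl on C3 and a cyclobutyl on C7 would be only weakly donating alkyl groups, with no strong polarisation of the alkyne. Joining two molecules should also carry an entropic penalty, and the forecaster expected the barrier in free energy to include it. The forecaster thought that a stiff linear alkyne would reach its transition state somewhat sooner than an alkene. It concluded that the transition state would be central. At that transition state C1-C3 should be a little shorter than O9-C7, and the forecaster expected both to sit in the range typical of these additions.

The height of the climb is the first thing to settle. Unless something else is named, barriers are counted from the separated molecules and given in free energy (harmonic, 1 M), in the gas phase, at ωB97M-V/def2-TZVP//B3LYP-D3(BJ)/def2-SVP. The calculation gives a barrier of 27.5 kcal/mol above the separated molecules, in free energy (harmonic, 1 M) at ωB97M-V/def2-TZVP//B3LYP-D3(BJ)/def2-SVP in the gas phase. The blind forecast of 26.0 kcal/mol for the barrier in free energy (harmonic, 1 M) above the separated molecules at ωB97M-V/def2-TZVP//B3LYP-D3(BJ)/def2-SVP in the gas phase proved 1.5 kcal/mol too low, which counts as a hit. The whole step, from the two partners to the product, comes with a -32.8 kcal/mol reaction energy between the separate, relaxed molecules of the two sides, in free energy (harmonic, 1 M) at ωB97M-V/def2-TZVP//B3LYP-D3(BJ)/def2-SVP in the gas phase.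

The frontier orbitals of the separate partners are next. Partner A has the HOMO of partner A at -5.8 eV at B3LYP-D3(BJ)/def2-SVP and the LUMO of partner A at -0.4 eV at B3LYP-D3(BJ)/def2-SVP. Partner B has the HOMO of partner B at -6.7 eV at B3LYP-D3(BJ)/def2-SVP and the LUMO of partner B at 1.2 eV at B3LYP-D3(BJ)/def2-SVP. Crossing over between the two molecules, the gap from the HOMO of partner B to the LUMO of partner A at B3LYP-D3(BJ)/def2-SVP, 6.3 eV, is smaller than the gap from the HOMO of partner A to the LUMO of partner B at B3LYP-D3(BJ)/def2-SVP, 7.0 eV.

Now the geometry of the saddle point. The optimised structure has C1-C3 measuring 2.17 Å at the transition state. The forecast of 2.18 Å for C1-C3 proved 0.01 Å too long, which counts as a hit. On the other new bond the same structure has O9-C7 measuring 2.13 Å. The forecast of 2.32 Å for O9-C7 proved 0.19 Å too long. For scale, the structure on the far side of the path has C1-C3 measuring 1.51 Å at the product end of the path and O9-C7 measuring 1.36 Å.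

Bond orders come last. Note for later: by bond order is meant the Wiberg bond order in the IAO basis, by charge the IAO charge, at B3LYP-D3(BJ)/def2-SVP. The two new bonds show C1-C3 with a bond order of 0.35 at the transition state and O9-C7 with a bond order of 0.30. The bonds already present in the partners show C1-N6 with a bond order of 1.34, C3-C7 with a bond order of 2.40 and O9-N6 with a bond order of 1.23. Counted along the path, C1-C3 has made 36% of its change in bond order, and O9-C7 has made 29% of its change in bond order. On average the two forming bonds stand at 32% of their change in bond order, with a synchronicity of 0.90 at the transition state. Along the path the bonds change in one stage. The blind forecast that the transition state would be central does not hold: the saddle point is early.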